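`CC1(C)[CH:3]=[CH:5][CH:4]=[CH:1]1.C[C:6](c1ccccc1)=[S:2]`

The question is what separates the endo path from the exo path when a cyclic diene adds across a carbon-sulfur double bond.

The bonds change in a ring of six atoms: C3, C5, C4 and C1 of the diene `CC1(C)[CH:3]=[CH:5][CH:4]=[CH:1]1`, with C6 and S2 of the dienophile `C[C:6](c1ccccc1)=[S:2]`. C1 and C3 are the two ends of the diene, and the dimethyl carbon joins them within a five-membered ring. C6 carries a methyl group and the phenyl group, and S2 is doubly bonded to it.

The reaction as drawn is `CC1(C)[CH:3]=[CH:5][CH:4]=[CH:1]1.C[C:6](c1ccccc1)=[S:2]>>CC1(C)[C@@H:3]2[CH:5]=[CH:4][C@H:1]1[S:2][C@@:6]2(C)c1ccccc1`. Two bonds form, C3-C6 and C1-S2. C6-S2 drops to a single bond, C3-C5 and C4-C1 each drop to a single bond, and C5-C4 rises to a double bond. The product holds a six-membered ring containing S2, and the dimethyl carbon bridges C1 and C3.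

Both paths make this same set of bonds. The fork lies in the name alone, endo or exo, counted by the phenyl group on C6, and it ends in two products with the same connections and different drawn stereochemistry: `CC1(C)[C@H]2C=C[C@@H]1[C@](C)(c1ccccc1)S2` on the endo path and `CC1(C)[C@@H]2C=C[C@H]1[C@](C)(c1ccccc1)S2` on the exo path.

For progress along a path, bond orders are Wiberg bond orders in the IAO basis, at B3LYP-D3(BJ)/def2-SVP. Three questions are open. How far have C3-C6 and C1-S2 come at each transition state? How high is each barrier? Do the two transition states part anywhere?

Take the endo path first: its saddle point has lengths of 2.30 Å for C3-C6 and 2.43 Å for C1-S2 at the endo transition state. The exo path comes to a saddle point with lengths of 2.28 Å for C3-C6 and 2.48 Å for C1-S2 at the exo transition state. On the progress of the two new bonds on this path, at the exo transition state, C1-S2 and C3-C6 are about equally far along.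

Now the energies. Unless something else is named, an energy here is an electronic energy at ωB97M-V/def2-TZVP on geometries from B3LYP-D3(BJ)/def2-SVP in the gas phase and a barrier is counted from the separated molecules. From the calculation, the barrier in electronic energy above the separated molecules at ωB97M-V/def2-TZVP//B3LYP-D3(BJ)/def2-SVP in the gas phase on the exo path, 14.4 kcal/mol, and that on the endo path, 14.2 kcal/mol, are about the same. As a single gap, the barrier in electronic energy above the separated molecules at ωB97M-V/def2-TZVP//B3LYP-D3(BJ)/def2-SVP in the gas phase of the endo path and that of the exo path lie 0.2 kcal/mol apart, which counts as about the same. The verdict on the fork is plain: the endo path and the exo path lie too close to name a winner.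

What about the structures of the two saddle points? The two paths are about the same in the C3-C6 distance, the share of its change in bond order that C3-C6 has made and the share of its change in bond order that C1-S2 has made, all at the transition state. The remaining contrast lies in the bond to sulfur: C1-S2 at the endo transition state, 2.43 Å, is shorter than that bond at the exo transition state, 2.48 Å.

At the far end of each path stands the product. In the calculation, the reaction energy in electronic energy between the separate, relaxed molecules of the two sides at ωB97M-V/def2-TZVP//B3LYP-D3(BJ)/def2-SVP in the gas phase on the endo path, -22.3 kcal/mol, is higher than that on the exo path, -23.8 kcal/mol.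

A last look goes to the barriers at the geometry's own level, where the barrier in electronic energy above the separated molecules at B3LYP-D3(BJ)/def2-SVP in the gas phase on the exo path, 9.0 kcal/mol, and that on the endo path, 8.6 kcal/mol, are about the same.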